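Which groups sit on the reacting atoms? The reaction as drawn is `C[N+:5](=[CH2:7])[N-:4]C(=O)C(F)(F)F.c1cc([C:6]#[CH:2])ccn1>>C[N:5]1[CH2:7][C:6](c2ccncc2)=[CH:2][N:4]1C(=O)C(F)(F)F`.

As drawn, from left to right, this step is a 1,3-dipolar cycloaddition of an azomethine imine to an alkyne.

What does the left-hand molecule bring? It brings a three-atom chain that runs from the methylene carbon C7 through N5 to N4. N5 carries a methyl group and a formal positive charge, and a double bond joins it to C7. N4 carries a formal negative charge and a trifluoroacetyl group.

What does the other molecule bring? It is a pyridine ring with an ethynyl group on the ring carbon opposite the ring nitrogen. C6 is the alkyne carbon attached to the pyridine ring, and C2 is the terminal alkyne carbon, which carries one hydrogen.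

What stands on the product side? There is one molecule, free of formal charges, with a five-membered ring that holds both nitrogens side by side.

Which bonds are new? Two bonds form, C7-C6 and N4-C2. The methylene carbon is now bonded to the alkyne carbon that bears the pyridine ring, and the nitrogen with the trifluoroacetyl group is bonded to the alkyne carbon that bears hydrogen.

Which bonds are gone? No bond breaks outright. C7-N5 drops to a single bond. C6-C2 drops from a triple to a double bond.

In this class two molecules become one; a single level serves throughout, B3LYP-D3(BJ)/def2-SVP in the gas phase, for geometries and harmonic frequencies too; each reaction energy is the difference between the separate, relaxed molecules of the two sides: what the product side has, less what the reactant side has; 298.15 K, every species an ideal gas at 1 atm.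

This step has an electronic reaction energy of -62.3 kcal/mol; in free energy it stands at -44.4 kcal/mol: a correction of +17.9 kcal/mol.

+14.6 kcal/mol is the entropy term by itself: two freely moving molecules have become one, which trades translation and rotation for vibration; the rest of the correction, +3.3 kcal/mol, is zero-point energy and thermal enthalpy.

Across all classes, over 22,021 computed steps in which two molecules become one (none larger than 28 non-hydrogen atoms), the corrections have their median at +18.1 kcal/mol; +16.1 kcal/mol to +19.7 kcal/mol holds four in five; a step of an unknown class can go by this: add 18.1 kcal/mol to its electronic reaction energy, give or take 2.0 kcal/mol. That margin comes from the classes counted, most of them cycloadditions, and does not hold for every class: many steps that join two molecules add only about 15 kcal/mol.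

Among 137 counted steps of this class the median correction is +18.1 kcal/mol; +16.6 kcal/mol to +19.4 kcal/mol holds four in five; this step's own correction lies inside that range.

To estimate the reaction energy in free energy of a further step of this class, add 18.1 kcal/mol to its electronic reaction energy and allow 1.5 kcal/mol, as far as that range reaches from the median; it is the correction's spread that the margin measures: how accurate the reaction energy is at this level is another matter.

On this step the coarser rule gives -44.2 kcal/mol against -44.4 kcal/mol computed: 0.2 kcal/mol apart, inside the coarser rule's margin of 2.0 kcal/mol.

Worked with the class's median, -62.3 kcal/mol plus 18.1 kcal/mol comes to -44.2 kcal/mol, 0.2 kcal/mol from the computed -44.4 kcal/mol, inside the class's margin of 1.5 kcal/mol; the two estimates are equally close. On the same geometries the more reliable ωB97M-V/def2-TZVP gives this step an electronic reaction energy of -59.1 kcal/mol.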